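Both paths start from the same two molecules, `Clc1ccc([C:3]#[N+:2][S-:8])cc1` and `c1coc([CH:4]=[CH2:6])n1`. The sulfur-bearing molecule is a chain of C3, N2 and S8, attached to a chlorophenyl ring at C3, with a formal positive charge on N2 and a formal negative charge on S8. C3 and N2 are joined by a triple bond. Its partner holds the double bond C4-C6, with an oxazole ring on C4 and two hydrogens on C6. What else do the paths have in common? Each makes two new bonds, one to C3 and one to S8, and each uses the two carbons of C4-C6 for them. In each case C3-N2 drops to a double bond and C4-C6 drops to a single bond. Either product holds a five-membered ring.

Where, then, is the fork? It lies in which carbon goes to which end of the chain. C4 bears the substituent and C6 bears none. On the substituted carbon at carbon path, `Clc1ccc([C:3]#[N+:2][S-:8])cc1.c1coc([CH:4]=[CH2:6])n1>>Clc1ccc([C:3]2=[N:2][S:8][CH2:6][C@@H:4]2c2ncco2)cc1`, C3-C4 forms and S8-C6 forms, and the oxazole ring ends up next to C3 in `Clc1ccc(C2=NSC[C@@H]2c2ncco2)cc1`. On the substituted carbon at sulfur path, `Clc1ccc([C:3]#[N+:2][S-:8])cc1.c1coc([CH:4]=[CH2:6])n1>>Clc1ccc([C:3]2=[N:2][S:8][C@@H:4](c3ncco3)[CH2:6]2)cc1`, C3-C6 forms and S8-C4 forms, and the oxazole ring ends up next to S8 in `Clc1ccc(C2=NS[C@@H](c3ncco3)C2)cc1`.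

The drawings leave the next matters open. What does each transition state look like? What barrier does each path have? Can the two barriers be told apart?

Take the substituted carbon at carbon path. The optimised saddle point shows C3-C4 at 2.31 Å and S8-C6 at 2.54 Å at the transition state of the substituted carbon at carbon path. Is a distance enough? A distance needs a scale, and bond order offers one: by bond order is meant the Wiberg bond order in the IAO basis, at B3LYP-D3(BJ)/def2-SVP. On that scale, on average the two forming bonds stand at 33% of their change in bond order at the transition state of the substituted carbon at carbon path. A mean can hide a difference between its two bonds, and a further question is how even they are. This path comes to a synchronicity of 0.88 at the transition state of the substituted carbon at carbon path.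

The same questions go to the substituted carbon at sulfur path, where the two carbons have traded places. The optimised structure has C3-C6 at 2.23 Å and S8-C4 at 2.88 Å at the transition state of the substituted carbon at sulfur path. Here on average the two forming bonds stand at 24% of their change in bond order. For the evenness of the two bonds, the calculation finds a synchronicity of 0.82 at the transition state of the substituted carbon at sulfur path.

What does it take to reach these structures? Before any height is named, its terms have to be stated: unless something else is named, an energy here is an electronic energy at ωB97M-V/def2-TZVP on geometries from B3LYP-D3(BJ)/def2-SVP in the gas phase, and a barrier is counted from the separated molecules. With the two paths side by side, the barrier in electronic energy above the separated molecules at ωB97M-V/def2-TZVP//B3LYP-D3(BJ)/def2-SVP in the gas phase on the substituted carbon at sulfur path, 6.8 kcal/mol, and that on the substituted carbon at carbon path, 6.3 kcal/mol, are about the same.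

Can a gap of this kind carry a verdict? As a single figure, the barrier in electronic energy above the separated molecules at ωB97M-V/def2-TZVP//B3LYP-D3(BJ)/def2-SVP in the gas phase of the substituted carbon at carbon path and that of the substituted carbon at sulfur path lie 0.5 kcal/mol apart, which counts as about the same. On the choice between them, the substituted carbon at carbon path and the substituted carbon at sulfur path lie too close to name a winner.

What, then, can be said of the two transition states themselves? Start with their place on the way from the molecules to the products: the transition state is early in both paths. Next, how do the two compare in bond order? The mean share of their change in bond order that the two forming bonds have made at the transition state of the substituted carbon at carbon path, 33%, is larger than that at the transition state of the substituted carbon at sulfur path, 24%. And in evenness? The synchronicity at the transition state of the substituted carbon at sulfur path, 0.82, is smaller than that at the transition state of the substituted carbon at carbon path, 0.88.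

The products are still to be weighed against each other. The reaction energy in electronic energy between the separate, relaxed molecules of the two sides at ωB97M-V/def2-TZVP//B3LYP-D3(BJ)/def2-SVP in the gas phase on the substituted carbon at carbon path, -49.9 kcal/mol, is higher than that on the substituted carbon at sulfur path, -51.1 kcal/mol.

One check on the barriers remains. What do they come to at the level that supplied the geometries? The barrier in electronic energy above the separated molecules at B3LYP-D3(BJ)/def2-SVP in the gas phase on the substituted carbon at sulfur path, 1.9 kcal/mol, and that on the substituted carbon at carbon path, 2.1 kcal/mol, are about the same.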